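Look at the open chain `[H]/[N:5]=[N:7]\[CH:2]=[O:8]` with me and read it off as drawn. Four heavy atoms stand in a row: N5, N7, C2 and O8. N5 carries a hydrogen and is doubly bonded to N7. N7 is singly bonded to C2, which carries a hydrogen of its own and the double bond to O8. The two ends of the chain are a nitrogen with one hydrogen and a carbonyl oxygen with nothing on it. Now look at the product `[o:8]1[nH:5][n:7][cH:2]1`. It is a ring of four atoms, made of the same four.

Which bonds have to change? N5-O8 forms, and that is the only new bond. As drawn, N7-N5 drops to a single bond, C2-N7 rises to a double bond, and C2-O8 drops to a single bond. Nothing breaks. The reacting atoms form a ring of four atoms at the transition state.

What would you say from the structures alone? A forecaster who saw only these drawings thought of a four-electron ring closure in which the ends of the chain twist as they meet. It reasoned that bond formation and the shift of the double bonds should happen in one go, with no intermediate and no shelf behind the saddle point. The forecaster judged that the product should lie well above the reactant, so the transition state was expected to look like the product and to sit late. For the height, the forecaster argued that closures of this type should already be demanding. It thought that the weak new bond, the repulsion between lone pairs and the loss of conjugation would push the barrier up further.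

Now walk the path from the reactant end. Two conventions come along: the level is B3LYP-D3(BJ)/def2-SVP in the gas phase and the energies are given in electronic energy, unless something else is named; a barrier is counted from the minimum at the reactant end of the path; by bond order is meant the Wiberg bond order in the IAO basis, by charge the IAO charge.

Where do the two chain ends stand at the start of the stretch? Keep your eye on the nitrogen and the oxygen: 3% into the stretch of the path in which the bonds change, the electronic energy at B3LYP-D3(BJ)/def2-SVP in the gas phase stands at 31.3 kcal/mol above the minimum at the reactant end of the path; N5-O8 is 2.17 Å long (bond order 0.13).

Next, go to the region of the summit and look at the same pair of atoms: 48% into that stretch the energy stands at 55.3 kcal/mol; N5-O8 is 1.93 Å long (bond order 0.60).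

And where exactly is the saddle point? In the calculation, the transition state comes at 46% of the stretch of the path in which the bonds change. As to its position, the blind forecast that the transition state would be late does not hold: judged by how far the bond changes have come, the transition state is central.

How many stages does the path have? The forecast that the path would run in one stage holds: the path has a single stage.

How high is the climb? The path's own top corresponds to a barrier of 55.4 kcal/mol in electronic energy above the minimum at the reactant end of the path at B3LYP-D3(BJ)/def2-SVP in the gas phase. A single-point energy on the same geometries yields a barrier of 57.1 kcal/mol in electronic energy above the minimum at the reactant end of the path at ωB97M-V/def2-TZVP//B3LYP-D3(BJ)/def2-SVP in the gas phase. On the height, then: the blind forecast of 50.0 kcal/mol for the barrier in electronic energy above the minimum at the reactant end of the path at B3LYP-D3(BJ)/def2-SVP in the gas phase came out 5.4 kcal/mol too low.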